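This case opens at the reactant end of the path, with the two molecules and every bond as drawn in them. The transformation under discussion is `O=C1CC[N+:5](=[CH2:6])[N-:2]1.O=[N+]([O-])[CH:8]=[CH2:4]>>O=C1CC[N:5]2[CH2:6][CH2:4][C@@H:8]([N+](=O)[O-])[N:2]12`. The step drawn here, read from left to right, is a 1,3-dipolar cycloaddition of an azomethine imine to an alkene.

The first reactant, `[CH2:6]=[N+:5]1CCC(=O)[N-:2]1`, is a five-membered ring with two adjacent nitrogen atoms. N5 carries the formal positive charge and is joined by a double bond to the exocyclic methylene carbon C6; N2 carries the formal negative charge and is bonded to the ring carbonyl carbon. The second reactant, `[CH2:4]=[CH:8][N+](=O)[O-]`, is an alkene with the nitro group on C8 and a terminal methylene carbon, C4.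

Reading across the arrow, two bonds form, C6-C4 and N2-C8. C6-N5 drops to a single bond, and C4-C8 drops to a single bond as well. The product as drawn is bicyclic, with two five-membered rings sharing a nitrogen-nitrogen bond. The new ring contains N5, C6, C4, C8 and N2, and in the product C8 is a stereocentre bearing the nitro group. The transition state treated here has the endo shape, with the nitro group as the reference group. The drawing fixes which atoms are joined; it leaves open how the path runs between the two ends.

Two conventions apply to what comes next. What follows is electronic energy at B3LYP-D3(BJ)/def2-SVP in the gas phase, with each barrier counted from the complex of the two partners, wherever nothing else is named. By bond order is meant the Wiberg bond order in the IAO basis.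

Where does the transition state lie? The transition state comes at 33% of the stretch of the path in which the bonds change. The atoms to watch at that point are C6 and C4 on the one side, N2 and C8 on the other. The point at 33% of the stretch of the path in which the bonds change has an electronic energy at B3LYP-D3(BJ)/def2-SVP in the gas phase of 7.6 kcal/mol above the complex of the two partners, with 2.03 Å for C6-C4 (bond order 0.48), 2.47 Å for N2-C8 (0.20). The climb to this saddle point comes out as a barrier of 7.6 kcal/mol in electronic energy above the complex of the two partners at B3LYP-D3(BJ)/def2-SVP in the gas phase. The same saddle point carries a barrier of 12.1 kcal/mol in electronic energy above the complex of the two partners at ωB97M-V/def2-TZVP//B3LYP-D3(BJ)/def2-SVP in the gas phase.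

How far have C6-C4 and N2-C8 come at this transition state, taken as a pair? Early or late is judged here by the bond orders: on average the two forming bonds have come 32% of their way at the transition state (early under 40%, late over 60%), which makes it early; the place on the way, in per cent of the stretch, is a second measure.

Do C6-C4 and N2-C8 change together, or one after the other? Along the path C6-C4 changes before N2-C8. C6-C4 is half changed at 35% of the stretch of the path in which the bonds change, and N2-C8 is half changed at 69% of that stretch. The path runs in one stage.

Attention then returns to C6, C4, N2 and C8, the atoms of the two new bonds. The point at 99% of the stretch of the path in which the bonds change has an electronic energy at B3LYP-D3(BJ)/def2-SVP in the gas phase of 19.2 kcal/mol below the complex of the two partners, with 1.55 Å for C6-C4 (bond order 0.98), 1.49 Å for N2-C8 (0.96).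

From the point at 99% of that stretch the energy has 16.1 kcal/mol yet to fall to the minimum at the product end of the path. The whole step has a reaction energy that comes to -35.3 kcal/mol in electronic energy between the minima at the two ends of the path at B3LYP-D3(BJ)/def2-SVP in the gas phase.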